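On the left of `c1ccc([C:9]#[N+:8][CH2-:1])cc1.C[C:2]#[C:4]c1ccco1>>C[C:2]1=[C:4](c2ccco2)[C:9](c2ccccc2)=[N:8][CH2:1]1`, a phenyl ring sits on C9 and a methylene end, C1, stands on N8; in the other molecule, a methyl group sits on C2 and a furan ring, bonded through the carbon next to its oxygen, sits on C4.

As drawn, from left to right, this step is a 1,3-dipolar cycloaddition of a nitrile ylide to an alkyne.

Which molecule plays which part? The nitrile ylide is the molecule with the phenyl ring: a chain of three atoms, C9, N8 and C1, with a carbon-nitrogen triple bond at one end, a positive formal charge on N8 and a negative formal charge on C1. The alkyne is the molecule with the furan ring, and its triple bond joins C2 to C4.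

Which bonds must form between them? Two bonds form. C9-C4 joins the phenyl-bearing end of the chain to the furan-bearing carbon of the alkyne, and C1-C2 joins the methylene end to the methyl-bearing carbon.

What is new in the product? It holds a ring of five atoms, with no formal charges. C4-C2 is drawn there as a double bond, and the carbon-nitrogen link as a double bond as well. C9 bears the phenyl ring, C4 the furan ring, C2 the methyl group, and C1 two hydrogens between N8 and C2.

One level throughout, B3LYP-D3(BJ)/def2-SVP, gas phase, geometries and harmonic frequencies included; in this class two molecules meet at the saddle point; each barrier is taken from the separated molecules. A barrier with zero-point energy is the electronic barrier plus the change in the energy that vibrations retain at absolute zero. +0.8 kcal/mol: that is the correction of this step, whose barrier is 5.4 kcal/mol in electronic energy and 6.2 kcal/mol with zero-point energy. Counted over 167 of the class's steps, the correction has a median of +0.9 kcal/mol; the middle four fifths reach from +0.5 kcal/mol to +1.2 kcal/mol; the step told here lies inside that range. On a further step of the class add 0.9 kcal/mol to the electronic barrier and keep a margin of 0.4 kcal/mol: that held in at least four of five counted steps. Checked on this step itself: 6.3 kcal/mol from the rule, 6.2 kcal/mol from the calculation, a distance of 0.1 kcal/mol, inside the margin.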